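`C1CCC([C:8]([CH:7]=[C:3]=[O:2])=[O:9])C1.C[C:4]#[CH:5]`

Both reactions bring the same alkyne, `C#CC`, to the same reacting frame: a ketene carbon C3 bearing O2, joined through C7 to the carbonyl carbon C8 with O9. The cyclopentyl member runs as `C1CCC([C:8]([CH:7]=[C:3]=[O:2])=[O:9])C1.C[C:4]#[CH:5]>>C[c:4]1[c:3](=[O:2])[cH:7][c:8](C2CCCC2)[o:9][cH:5]1`, and the 3-nitrophenyl member as `O=[N+]([O-])c1cccc([C:8]([CH:7]=[C:3]=[O:2])=[O:9])c1.C[C:4]#[CH:5]>>C[c:4]1[c:3](=[O:2])[cH:7][c:8](-c2cccc([N+](=O)[O-])c2)[o:9][cH:5]1`. In each, O9-C5 and C3-C4 are the two new bonds. The products `Cc1coc(C2CCCC2)cc1=O` and `Cc1coc(-c2cccc([N+](=O)[O-])c2)cc1=O` each hold a six-membered ring.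

One thing differs: the group on C8, cyclopentyl in `[O:2]=[C:3]=[CH:7][C:8](=[O:9])C1CCCC1` and 3-nitrophenyl in `[O:2]=[C:3]=[CH:7][C:8](=[O:9])c1cccc([N+](=O)[O-])c1`. C8 forms no new bond itself, yet it is bonded directly to O9, an atom of the new bond O9-C5. C3, an atom of the other new bond, is separated from C8 by C7.

What does this exchange do to the barrier? Does its effect reach O9-C5, beside the group, or C3-C4, beyond C7, or both? And where does each reaction end?

For the energies, unless something else is named, an energy here is an electronic energy at ωB97M-V/def2-TZVP on geometries from B3LYP-D3(BJ)/def2-SVP in the gas phase, and a barrier is counted from the separated molecules. In the calculation, going from the cyclopentyl member to the 3-nitrophenyl member lowers the barrier in electronic energy above the separated molecules at ωB97M-V/def2-TZVP//B3LYP-D3(BJ)/def2-SVP in the gas phase by 1.4 kcal/mol, from 25.8 kcal/mol to 24.4 kcal/mol.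

The transition states come next. Bond orders are Wiberg bond orders in the IAO basis and charges are IAO charges, at B3LYP-D3(BJ)/def2-SVP. On the question of position, the transition state is early in both members. Beginning at the bond beside the varied group, the optimised structures show 2.19 Å for O9-C5 and 2.14 Å for C3-C4 at the transition state of the cyclopentyl member, and 2.19 Å for O9-C5 and 2.08 Å for C3-C4 at the transition state of the 3-nitrophenyl member. Set side by side, the two members are about the same in the O9-C5 distance, the charge on O9, the charge on C3, the charge on C5 and the charge on C4, all at the transition state. The contrast lies at the other new bond: C3-C4 at the transition state of the cyclopentyl member, 2.14 Å, is longer than that bond at the transition state of the 3-nitrophenyl member, 2.08 Å. Of the two new bonds, at the transition state of the 3-nitrophenyl member, O9-C5 is less advanced than C3-C4.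

Where does the step end? At the products, the reaction energy in electronic energy between the separate, relaxed molecules of the two sides at ωB97M-V/def2-TZVP//B3LYP-D3(BJ)/def2-SVP in the gas phase for the cyclopentyl member, -56.3 kcal/mol, is lower than that for the 3-nitrophenyl member, -55.1 kcal/mol. A second pair of barriers closes the comparison: the barrier in electronic energy above the separated molecules at B3LYP-D3(BJ)/def2-SVP in the gas phase for the 3-nitrophenyl member, 16.2 kcal/mol, is lower than that for the cyclopentyl member, 18.1 kcal/mol.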